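`Brc1ccc(-c2cnc[c:5]([N:4]=[N+:8]=[N-:1])[n:7]2)cc1`

On the drawing, the azido group sits on C5, and the ring nitrogen N7 stands right beside it in the six-membered ring. N7 is also bonded to the ring carbon that carries the bromophenyl group. The azide chain runs from C5 through N4 and N8 to the end nitrogen N1. The reaction as drawn is `Brc1ccc(-c2cnc[c:5]([N:4]=[N+:8]=[N-:1])[n:7]2)cc1>>Brc1ccc(-c2cnc[c:5]3[n:4][n:8][n:1][n:7]23)cc1`. Read from left to right, N1 has to reach N7, and N7-N1 forms. The product carries a five-membered ring of four nitrogens and one carbon, fused onto the six-membered ring. As drawn, from left to right, this step is an azide-tetrazole ring closure.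

From these structures one would expect the azide to bend hard as its end swings toward the ring nitrogen. The forecaster reasoned that the ring nitrogen would hand its lone pair to the end nitrogen. The forecaster judged the bending and the lost stabilisation of the open azide to be the main costs, and it expected the new sigma bond and the growing ring to pay back part of them. For the two ends of the step, the forecaster reasoned that the electron-poor ring would make a weak donor and tilt the balance toward the open azide. The bromophenyl group was thought to add a small push the same way. The new ring should gain stabilisation and a strong sigma bond, but it should also pay a price at the ring fusion. The forecaster concluded that the closed form should still be the more stable of the two.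

Now for the climb itself. To fix what the energies mean, unless the sentence names something else, read every energy as electronic energy at ωB97M-V/def2-TZVP on geometries from B3LYP-D3(BJ)/def2-SVP in the gas phase and every barrier as measured from the reactant at its lowest located minimum. Read that way, the closure has a barrier of 20.8 kcal/mol in electronic energy above the reactant at its lowest located minimum at ωB97M-V/def2-TZVP//B3LYP-D3(BJ)/def2-SVP in the gas phase. The blind forecast of 24.0 kcal/mol for the barrier in electronic energy above the reactant at its lowest located minimum at ωB97M-V/def2-TZVP//B3LYP-D3(BJ)/def2-SVP in the gas phase was 3.2 kcal/mol too high.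

The zero can also sit at the reactant end of the path itself, which gives a barrier of 20.8 kcal/mol in electronic energy above the minimum at the reactant end of the path at ωB97M-V/def2-TZVP//B3LYP-D3(BJ)/def2-SVP in the gas phase.

Next I keep the structures and change the method: with the saddle point and the minima on both sides kept as optimised at B3LYP-D3(BJ)/def2-SVP, the barrier in electronic energy above the reactant at its lowest located minimum in the gas phase comes to 21.6 kcal/mol at B3LYP-D3(BJ)/def2-SVP, 21.6 kcal/mol at M06-2X/6-31G(d), 21.8 kcal/mol at PBE0-D3(BJ)/def2-SVP, 20.3 kcal/mol at PBE0-D3(BJ)/def2-TZVP and 20.8 kcal/mol at ωB97M-V/def2-TZVP. Taking the geometry's own method as the reference, going from B3LYP-D3(BJ)/def2-SVP to M06-2X/6-31G(d)//B3LYP-D3(BJ)/def2-SVP, in electronic energy in the gas phase, moves the barrier, counted from the reactant at its lowest located minimum, by 0.0 kcal/mol: the two values count as about the same. In the second comparison, going from B3LYP-D3(BJ)/def2-SVP to PBE0-D3(BJ)/def2-SVP//B3LYP-D3(BJ)/def2-SVP, in electronic energy in the gas phase, moves the barrier, counted from the reactant at its lowest located minimum, by 0.2 kcal/mol: the two values count as about the same. For the third pair, going from B3LYP-D3(BJ)/def2-SVP to PBE0-D3(BJ)/def2-TZVP//B3LYP-D3(BJ)/def2-SVP, in electronic energy in the gas phase, lowers the barrier, counted from the reactant at its lowest located minimum, by 1.3 kcal/mol.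

That leaves where the step leads. The path ends with a reaction energy of 4.5 kcal/mol in electronic energy between the minima at the two ends of the path at B3LYP-D3(BJ)/def2-SVP in the gas phase. The closure also shows a reaction energy of -1.4 kcal/mol in electronic energy between the minima at the two ends of the path at ωB97M-V/def2-TZVP//B3LYP-D3(BJ)/def2-SVP in the gas phase. The two species have a reaction energy of -1.4 kcal/mol in electronic energy between the reactant and the product, each at its lowest located minimum at ωB97M-V/def2-TZVP//B3LYP-D3(BJ)/def2-SVP in the gas phase. The blind forecast of -4.0 kcal/mol for the reaction energy in electronic energy between the reactant and the product, each at its lowest located minimum at ωB97M-V/def2-TZVP//B3LYP-D3(BJ)/def2-SVP in the gas phase was 2.6 kcal/mol too low.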